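Which groups sit on the reacting atoms of `O=[C:4]1[C@@H:2]2[CH:1]=[CH:9][C@H:8]([O:5]1)[CH:11]=[C:6]2c1ccco1>>O=[C:4]=[O:5].c1coc(-[c:6]2[cH:2][cH:1][cH:9][cH:8][cH:11]2)c1`? C4 is a carbonyl carbon: it bears a doubly bonded oxygen and is joined to C2 and to the ring oxygen O5. C2 carries one hydrogen and is joined to C1, C4 and C6. C8 carries one hydrogen and is joined to C9, C11 and O5. C6, next to C2, bears a furan ring through the furan carbon beside its oxygen. The step drawn here, read from left to right, is a retro-Diels-Alder loss of carbon dioxide from the bicyclic adduct of a 2-pyrone and an alkyne.

What is the reactant? In `O=[C:4]1[O:5][C@H:8]2[CH:9]=[CH:1][C@@H:2]1[C:6](c1ccco1)=[CH:11]2`, C4 and O5 make an ester link that bridges C2 and C8. Two further links run between those same carbons: one through the double bond C1-C9, the other through the double bond C6-C11.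

What are the products? Carbon dioxide, `O=[C:4]=[O:5]`, holds C4 with its two oxygens, one of them O5. The other product, `[cH:9]1[cH:1][cH:2][c:6](-c2ccco2)[cH:11][cH:8]1`, is a phenylfuran: C2, C1, C9, C8, C11 and C6 make up its six-membered benzene ring, and the furan ring stands on C6.

Which bonds change? The product side has no bond between a new pair of atoms. C2-C4 breaks, and C8-O5 breaks. O5-C4 rises to a double bond. C2-C1, C2-C6, C9-C8, C8-C11, C1-C9 and C6-C11 are all bonds of the benzene ring in the product.

The comparison is of electronic energies in the gas phase; both levels are run on one set of geometries, from B3LYP-D3(BJ)/def2-SVP; by reaction energy is meant the difference between the separate, relaxed molecules of the two sides.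

This step's reaction energy reads -52.5 kcal/mol at B3LYP/def2-SVP and -47.1 kcal/mol at B3LYP-D3(BJ)/def2-SVP, a shift of +5.4 kcal/mol.

Within the class, over 367 counted steps, the shift has a median of +5.7 kcal/mol, eight of ten from +5.4 kcal/mol to +6.4 kcal/mol; this step is among those counted and lies at the lower end of that span.

For a further step of this class, the class's rule gives that step's reaction energy at B3LYP-D3(BJ)/def2-SVP as the one at B3LYP/def2-SVP plus 5.7 kcal/mol, with a margin of 0.7 kcal/mol, that span's farthest reach from its median; that margin is on the change of level alone.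

Applied to this step, the rule turns -52.5 kcal/mol into -46.8 kcal/mol (plus 5.7 kcal/mol), where B3LYP-D3(BJ)/def2-SVP gives -47.1 kcal/mol; the difference, 0.3 kcal/mol, is inside the margin.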